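Let me start with what is drawn: `CC(C)(C)[C:5]#[N+:8][N-:1]C.OC[C:7]#[CH:3]>>CC(C)(C)[c:5]1[n:8][n:1](C)[cH:3][c:7]1CO`. C5 carries a tert-butyl group and is triply bonded to N8, which bears the positive charge. N8 is joined to N1, which bears the negative charge and a methyl group. That is one partner. In the other, C3 is the terminal alkyne carbon with its hydrogen, and C7 is the inner alkyne carbon, with a hydroxymethyl group on it.

The step drawn here, read from left to right, is a 1,3-dipolar cycloaddition of a nitrile imine to an alkyne.

Now I compare the two sides. C5 ends up bonded to C7, so C5-C7 forms. N1 ends up bonded to C3, so N1-C3 forms. That makes two new bonds. The product holds a five-membered ring. I walk round it: C5, N8, N1, C3, C7, and back to C5. The tert-butyl group on C5 and the hydroxymethyl group on C7 now stand on neighbouring ring atoms. The methyl group stays on N1, and C3 keeps its hydrogen. N8 carries no substituent. C5-N8 and C7-C3 are triple bonds as drawn, and in the product both are ring bonds. The formal charges are gone from the product. I have the map. Now I go to the path.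

I need two conventions for that. What follows is electronic energy at B3LYP-D3(BJ)/def2-SVP in the gas phase, with each barrier counted from the complex of the two partners, wherever nothing else is named. By bond order is meant the Wiberg bond order in the IAO basis, by charge the IAO charge.

I keep my eye on C5-C7 and N1-C3: 1% into the stretch of the path in which the bonds change, the electronic energy at B3LYP-D3(BJ)/def2-SVP in the gas phase stands at 4.8 kcal/mol above the complex of the two partners; C5-C7 is 2.68 Å long (bond order 0.07), N1-C3 is 2.56 Å long (0.08).

Where does the transition state lie? The transition state lies at 21% of the stretch of the path in which the bonds change.

How high is it? The calculation gives a barrier that comes to 7.4 kcal/mol in electronic energy above the complex of the two partners at B3LYP-D3(BJ)/def2-SVP in the gas phase. Beside it stands a barrier that comes to 9.4 kcal/mol in electronic energy above the complex of the two partners at ωB97M-V/def2-TZVP//B3LYP-D3(BJ)/def2-SVP in the gas phase.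

How far have the two forming bonds moved at that saddle point? At the transition state the two forming bonds stand, on average, at 16% of their change in bond order; under 40% counts as early and over 60% as late, so it is early; the per cent of the stretch measures something else, the place on the way.

I go on along the path and return to C5-C7 and N1-C3: 25% into the stretch of the path in which the bonds change, the electronic energy at B3LYP-D3(BJ)/def2-SVP in the gas phase stands at 7.1 kcal/mol above the complex of the two partners; C5-C7 is 2.39 Å long (bond order 0.25), N1-C3 is 2.25 Å long (0.27).

At 25% of that stretch the path is not yet at its end: the energy there lies 114.2 kcal/mol above the minimum at the product end of the path. The step as a whole carries a -107.1 kcal/mol reaction energy in electronic energy between the minima at the two ends of the path at B3LYP-D3(BJ)/def2-SVP in the gas phase.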